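Question: in the step `[H]/N=[CH:8]/[O:4]C.C=[C:7]=[N:9]C>>[H]/N=[CH:8]/[N:9](C)[C:7](=C)[O:4]C`, which bonds change between the labelled atoms, how far and which way is the barrier corrected, and what margin does a further step of the same pattern need?

In `[H]/N=[CH:8]/[O:4]C` the reacting carbon C8 bears a hydrogen, a double bond to a nitrogen that carries hydrogen, and a methoxy group attached through O4; in `C=[C:7]=[N:9]C` the central carbon C7 bears a methylene end, and N9 bears a methyl group. The steps classed with this one are steps that start from two molecules, taken from a public data set and computed anew; they share one pattern of bonds with it: a carbon-nitrogen bond forms, a carbon-oxygen bond forms, a carbon-oxygen bond breaks and a carbon-nitrogen double bond becomes a single bond. Of a structure only the changing bonds, and which of them have an atom in common, decide on membership; 10 non-hydrogen atoms is the largest member's size.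

The first molecule is an imidate. The second is a ketenimine: C7 stands between two double bonds, one to the methylene carbon and one to N9. Four atoms react, C8, O4, C7 and N9, and at the saddle point they form a ring of four atoms. N9-C8 forms and C7-O4 forms; C8-O4 breaks, and N9-C7 drops to a single bond. The product `[H]/N=[CH:8]/[N:9](C)[C:7](=C)[O:4]C` is a formamidine whose new bonds are N9-C8 and C7-O4: C8 now bears N9 in place of O4, N9 bears three carbons, namely C8, C7 and its methyl group, and C7 bears O4, N9 and the methylene end.

In this class two molecules meet at the saddle point; its barriers here are measured from the separated molecules, at B3LYP-D3(BJ)/def2-SVP, on that level's own geometries and harmonic frequencies, each gas ideal at 1 atm, 298.15 K. A free energy of activation holds more than the electronic barrier: the changes in zero-point energy and thermal enthalpy, and the entropy change times minus the temperature. The electronic barrier of this step, 50.6 kcal/mol, becomes 62.6 kcal/mol in free energy: the correction amounts to +12.0 kcal/mol. Two molecules become one unit at the saddle point, so free motion turns into vibration: the entropy term alone comes to +12.4 kcal/mol. The class is counted over 65 steps: their median correction is +12.3 kcal/mol, and four in five of them fall between +10.7 kcal/mol and +14.0 kcal/mol; the step told here lies inside that range. With only the electronic barrier of a further step in hand: add 12.3 kcal/mol, keep 1.7 kcal/mol as margin; at least four of five counted steps lay inside. The rule's answer for this step is 62.9 kcal/mol, the calculated barrier 62.6 kcal/mol; they part by 0.3 kcal/mol: inside the margin.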